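`CCC(=O)[C:3]1=[CH:9][O:4][C:2]1(C)C>>CCC(=O)[C:3]([CH:9]=[O:4])=[C:2](C)C`

`COc1ccccc1[C:3]1=[CH:9][O:4][C:2]1(C)C>>COc1ccccc1[C:3]([CH:9]=[O:4])=[C:2](C)C`

Taken from left to right as drawn, the one reaction is a four-electron ring opening of a 2H-oxete and so is the other.

The single change between the two structures is the group on C3: the propanoyl member carries a propanoyl group there, the 2-methoxyphenyl member a 2-methoxyphenyl group. The left-hand side of each reaction is a four-membered ring of three carbon atoms and one oxygen atom, with one double bond in the ring and two methyl groups on the ring carbon bonded to the oxygen atom. The right-hand side of each is an open chain with a formyl group and a carbon-carbon double bond. The bond changes are the same in both members. O4-C2 breaks, and the ring is gone. C9-C3 drops to a single bond. O4-C9 rises to a double bond, and C9 and O4 are now the formyl group. C3-C2 rises to a double bond, with the two methyl groups at its C2 end. The varied group stands directly on C3 on both sides, and C3 is an atom whose bonds change. The atom of the group bonded to C3 is the carbonyl carbon in the propanoyl member and a benzene ring carbon in the 2-methoxyphenyl member, where the methoxy group occupies the adjacent ring carbon.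

Two reaction energies within 1.0 kcal/mol of each other are too close to call; otherwise the more negative one is named as the lower; the four reaction energies are electronic energies, computed for the gas phase; a reaction energy is, for both members, the difference between the reactant and the product, each at its lowest located minimum, left-hand side subtracted from right-hand side; reactants and products keep the structures optimised at B3LYP-D3(BJ)/def2-SVP, at whichever level their energy is computed.

At B3LYP-D3(BJ)/def2-SVP the reaction energy of the propanoyl member is -16.0 kcal/mol and that of the 2-methoxyphenyl member -18.2 kcal/mol: the 2-methoxyphenyl member is lower in reaction energy by 2.2 kcal/mol.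

The propanoyl member has a reaction energy of -16.6 kcal/mol at B3LYP-D3(BJ)/def2-TZVP, the 2-methoxyphenyl member one of -19.2 kcal/mol: a difference of 2.6 kcal/mol, and the 2-methoxyphenyl member lies lower.

The difference, the 2-methoxyphenyl member's reaction energy less the propanoyl member's, is itself a reaction energy: that of a formal exchange, the 2-methoxyphenyl member's reaction run forwards and the propanoyl member's run backwards.

As the level changes, the propanoyl member's reaction energy shifts by -0.6 kcal/mol, the 2-methoxyphenyl member's by -1.0 kcal/mol; the difference reads -2.2 kcal/mol at B3LYP-D3(BJ)/def2-SVP and -2.6 kcal/mol at B3LYP-D3(BJ)/def2-TZVP and so changes by 0.4 kcal/mol.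

The count for this class covers 368 pairs built from 264 reactions: by size, reaction energies shift by 0.9 kcal/mol in the median and differences change by 0.6 kcal/mol; eight in ten differences change by no more than 1.2 kcal/mol; for the 303 pairs that can be ranked at B3LYP-D3(BJ)/def2-SVP, the ranking at B3LYP-D3(BJ)/def2-TZVP is the same in 286, reversed in none and too close to call in 17; this pair was itself counted.

Given a further pair from this class, estimate the difference at B3LYP-D3(BJ)/def2-TZVP by the one at B3LYP-D3(BJ)/def2-SVP; eight times out of ten the two lie within 1.2 kcal/mol; in 286 of the 303 ranked pairs the lower member stays the same; for a single reaction energy the median shift is 0.9 kcal/mol, above the difference's 0.6 kcal/mol yet under two times that; the accuracy of either level is not what these counts test.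

Carried over unchanged, this pair's difference would be off by 0.4 kcal/mol, within the 1.2 kcal/mol allowed; the 2-methoxyphenyl member stays the lower member, at B3LYP-D3(BJ)/def2-SVP and at B3LYP-D3(BJ)/def2-TZVP.

How often such an estimate holds was counted on some computed cases of the class; for further cases it may hold less often.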